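Look at `C[NH:5][O:2][NH:3][C:7](N)=O` and ask what a forecaster, given only the drawn structures, would think first. The forecaster thought at once of the ring that the reacting atoms should make as the hydrogen crosses over. It reasoned that this ring would be one atom short of the comfortable size, so the hydrogen should reach its carbon at an awkward angle.

Let me set out what the drawing itself tells you. H5 sits on N5, the nitrogen that carries the methyl group. N5 is bonded to O2, O2 to N3, and N3 to the carbonyl carbon C7. In the step N5-H5 breaks, N3-C7 breaks, and C7-H5 forms. You end with two fragments, `NC=O` and `C/N=[O+]\[NH-]`, and the second is drawn with a positive oxygen and a negative terminal nitrogen.

What did the forecaster make of that? It reasoned that a charge-separated fragment would lie high in energy, so the step should be strongly uphill. The forecaster argued that moving the hydrogen from nitrogen to a carbonyl carbon would be costly in itself. It thought that the negative charge growing on the leaving nitrogen would find no support from the carbonyl group once the carbon-nitrogen bond stretched. The forecaster concluded that the barrier should be large. Because it pictured the products far above the reactant, it expected a transition state that looks like them. The new bond to hydrogen should then already be fairly short, and the breaking carbon-nitrogen bond should be clearly lengthened.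

Now to the optimised structures, starting with geometry. How close has the hydrogen come to its carbon? The saddle point has C7-H5 at 1.32 Å at the transition state, on the way to C7-H5 at 1.12 Å at the product end of the path. The blind forecast of 1.35 Å for C7-H5 at the transition state came out 0.03 Å too long, which counts as a hit. The hydrogen's old bond starts with N5-H5 at 1.02 Å at the reactant end of the path and stands with N5-H5 at 1.35 Å at the transition state.

And the carbon-nitrogen bond? You start from N3-C7 at 1.41 Å at the reactant end of the path, and the calculation finds N3-C7 at 2.22 Å at the transition state. On this distance, the forecast of 1.75 Å for N3-C7 came out 0.47 Å too short.

How high is the climb? A convention comes before any energy: barriers are counted from the minimum at the reactant end of the path; unless something else is named they are given in electronic energy, in the gas phase, at M06-2X/def2-TZVP//B3LYP-D3(BJ)/def2-SVP. For comparison across methods, a single-point evaluation yields a barrier of 89.4 kcal/mol in electronic energy above the minimum at the reactant end of the path at ωB97M-V/def2-TZVP//B3LYP-D3(BJ)/def2-SVP in the gas phase. The value you want to keep is a barrier of 91.8 kcal/mol in electronic energy above the minimum at the reactant end of the path at M06-2X/def2-TZVP//B3LYP-D3(BJ)/def2-SVP in the gas phase. As for the height, the blind forecast of 55.0 kcal/mol for the barrier in electronic energy above the minimum at the reactant end of the path at M06-2X/def2-TZVP//B3LYP-D3(BJ)/def2-SVP in the gas phase came out 36.8 kcal/mol too low. The two ends of the path are separated by a reaction energy in electronic energy between the minima at the two ends of the path at M06-2X/def2-TZVP//B3LYP-D3(BJ)/def2-SVP in the gas phase that comes to 57.8 kcal/mol.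

Where along the path does the saddle point sit? To answer you need bond orders, and a word on what they mean here: the charges are IAO charges and the bond orders are of Wiberg's kind, in the IAO basis, at B3LYP-D3(BJ)/def2-SVP. Bond by bond, C7-H5 stands at 56% of its change in bond order at the transition state, N3-C7 stands at 70% of its change in bond order, and N5-H5 stands at 54% of its change in bond order. On average the three forming and breaking bonds stand at 60% of their change in bond order. The blind forecast that the transition state would be late holds: the saddle point is late.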